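Take the two starting molecules, `[H]/N=[C:4](\C)[CH:2](C)[CH2:5][OH:1]` and `[H]/N=[C:4](\C)[C:2](C)(C)[CH2:5][OH:1]`. What sits around the reacting atoms? C4 is the imine carbon, carrying a methyl group and a double bond to nitrogen. C5 is a methylene carbon holding the hydroxyl oxygen O1, and C2 links C4 to C5. In the hydrogen member C2 bears one hydrogen and one methyl group; in the methyl member it bears two methyl groups. That is the one change, and you can see that it sits directly on a reacting atom.

What has to happen? Here is the step for the hydrogen member: `[H]/N=[C:4](\C)[CH:2](C)[CH2:5][OH:1]>>C[CH:2]=[CH2:5].[H]/N=[C:4](\C)[OH:1]`. The C4-O1 bond forms, C2-C4 breaks, C5-O1 breaks and C2-C5 rises to a double bond, all in the same step. At the transition state the reacting atoms form a ring of four atoms.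

What would you forecast from the drawings alone? The forecaster reasoned that the C2-C4 bond would be weaker in the methyl member. It reasoned that two methyl groups on C2 would support the developing double bond better than one methyl and a hydrogen. A more substituted alkene should likewise help the methyl member along the path. The forecaster concluded that the methyl member would have the lower barrier by a clear margin.

Unless something else is named, an energy here is an electronic energy at ωB97M-V/def2-TZVP on geometries from B3LYP-D3(BJ)/def2-SVP in the gas phase, and a barrier is counted from the minimum at the reactant end of the path. The blind forecast that the methyl member would have the lower barrier does not hold: the barrier in electronic energy above the minimum at the reactant end of the path at ωB97M-V/def2-TZVP//B3LYP-D3(BJ)/def2-SVP in the gas phase for the hydrogen member, 76.8 kcal/mol, is lower than that for the methyl member, 78.1 kcal/mol. On the size of the gap, the blind forecast of 3.0 kcal/mol for the gap by which the methyl member would lie below the other, both barriers taken in electronic energy above the minimum at the reactant end of the path at ωB97M-V/def2-TZVP//B3LYP-D3(BJ)/def2-SVP in the gas phase, came out 4.3 kcal/mol too large. Going from one member to the other, the barrier in electronic energy above the minimum at the reactant end of the path at ωB97M-V/def2-TZVP//B3LYP-D3(BJ)/def2-SVP in the gas phase of the methyl member lies 1.3 kcal/mol above that of the hydrogen member.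

Now look inside the two transition states. By bond order is meant the Wiberg bond order in the IAO basis, by charge the IAO charge, at B3LYP-D3(BJ)/def2-SVP. In the optimised structures, the hydrogen member shows 1.55 Å for C4-O1 and 1.83 Å for C2-C4 and 1.85 Å for C5-O1 at the transition state of the hydrogen member, and the methyl member shows 1.55 Å for C4-O1 and 1.90 Å for C2-C4 and 1.82 Å for C5-O1 at the transition state of the methyl member. Which bond do you ask about next? Take the one that joins the changed carbon to the imine carbon. C2-C4 at the transition state of the hydrogen member, 1.83 Å, is shorter than that bond at the transition state of the methyl member, 1.90 Å. How does it stand within each member? At the transition state of the hydrogen member, C2-C4 is less advanced than C4-O1, and at the transition state of the methyl member, C2-C4 is less advanced than C4-O1.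

And the remaining reacting atoms and bonds? The two members are about the same in the C4-O1 distance, the C5-O1 distance, the charge on C4, the charge on C5 and the charge on O1, all at the transition state. Turn now to C2 itself, the carbon that carries the change. The charge on C2 at the transition state of the hydrogen member, -0.20 e, is more negative than that at the transition state of the methyl member, -0.07 e. Where on the path does the saddle point sit? In the calculation, the transition state is central in both members. And where does the step end? Here the calculation finds that the reaction energy in electronic energy between the minima at the two ends of the path at ωB97M-V/def2-TZVP//B3LYP-D3(BJ)/def2-SVP in the gas phase for the hydrogen member, 6.5 kcal/mol, is higher than that for the methyl member, 3.3 kcal/mol.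

Does the C2-C4 distance at the transition state go along with the barrier here?

In this pair the lower barrier in electronic energy above the minimum at the reactant end of the path at ωB97M-V/def2-TZVP//B3LYP-D3(BJ)/def2-SVP in the gas phase goes with the shorter C2-C4 distance at the transition state.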